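The forecaster in this case saw the structures, the bonds that change, the level and the medium, and it saw no number of the calculation. The reaction as drawn is `CC(=O)O/[CH:5]=[CH:7]/[CH:3]=[CH2:4].FC[CH:6]=[O:1]>>CC(=O)O[C@@H:5]1[CH:7]=[CH:3][CH2:4][O:1][C@H:6]1CF`. The step drawn here, read from left to right, is a hetero-Diels-Alder reaction of a diene with a heterodienophile. Partner A is `[CH2:4]=[CH:3]/[CH:7]=[CH:5]/OC(C)=O`, which bears C3, C4, C5 and C7, and partner B is `[O:1]=[CH:6]CF`, which bears O1 and C6.

Some of this can be read straight from the drawing. C5 bears the acetoxy group and C6 bears the fluoromethyl group. Two bonds form, C5-C6 and C4-O1, and they close a ring of six atoms in the product: O1, C4, C3, C7, C5 and C6. C7-C3 rises to a double bond. C5-C7 and C3-C4 each drop to a single bond, and so does C6-O1.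

The forecaster mistook C5, with its oxygen substituent, for the nucleophilic end of the diene, though that π donor makes the far carbon, C4, the nucleophilic one. It reasoned that the carbonyl carbon C6 should be the electrophilic end. The forecaster thought the carbonyl oxygen would be only weakly nucleophilic toward C4. It expected C5-C6 to be the shorter of the two distances at the transition state and C4-O1 to be considerably longer. The forecaster argued that the fluoromethyl group should sharpen the electrophilicity of C6 and that this should help the barrier. It reasoned that joining two molecules should add an entropic cost in free energy. The forecaster concluded that the transition state would be early, since the step should release energy and the carbon-oxygen bond should trail.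

The calculation now takes these questions in turn, beginning with the course of the path. In the calculation, the path runs in one stage. The optimised transition state has C5-C6 measuring 2.09 Å at the transition state. The forecast of 2.02 Å for C5-C6 is 0.07 Å shorter than the calculated value and counts as a hit. The ring closure at oxygen shows C4-O1 measuring 2.00 Å. The forecast of 2.60 Å for C4-O1 is 0.60 Å longer than the calculated value. The guess that C5-C6 would be the shorter of the two distances does not hold. For comparison, the finished ring has C5-C6 measuring 1.54 Å at the product end of the path and C4-O1 measuring 1.41 Å.

How far have the bonds come at the saddle point? Bond orders are Wiberg bond orders in the IAO basis and charges are IAO charges, at B3LYP-D3(BJ)/def2-SVP. The two new bonds carry a bond order of 0.43 for C5-C6 at the transition state and a bond order of 0.37 for C4-O1. Along the diene chain the same structure has a bond order of 1.43 for C7-C3, a bond order of 1.37 for C5-C7 and a bond order of 1.46 for C3-C4. The carbonyl group has a bond order of 1.44 for C6-O1. C5-C6 has covered 45% of the way to its product bond order, and C4-O1 has covered 38% of the way to its product bond order. On average the two forming bonds stand at 41% of their change in bond order. The blind forecast that the transition state would be early does not hold: the transition state is central.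

What passes between the two molecules at that point? Partner A has given up 0.21 e of charge at the transition state, and partner B has taken up 0.21 e of charge at the transition state. At the carbonyl carbon the path runs from 0.26 e on C6 at the reactant end of the path to 0.14 e on C6 at the transition state. The frontier orbitals of the separate molecules come next, with the HOMO of partner A at -6.2 eV at B3LYP-D3(BJ)/def2-SVP and the LUMO of partner B at -1.3 eV at B3LYP-D3(BJ)/def2-SVP. The gap from the HOMO of partner B to the LUMO of partner A at B3LYP-D3(BJ)/def2-SVP, 6.4 eV, is larger than the gap from the HOMO of partner A to the LUMO of partner B at B3LYP-D3(BJ)/def2-SVP, 4.9 eV.

That leaves the energies. Unless something else is named, barriers are counted from the separated molecules and given in free energy (harmonic, 1 atm), in the gas phase, at ωB97M-V/def2-TZVP//B3LYP-D3(BJ)/def2-SVP. The transition state computed for this step is the exo one; the endo one lies lower in energy. The whole step comes to a -8.3 kcal/mol reaction energy between the separate, relaxed molecules of the two sides, in free energy (harmonic, 1 atm) at ωB97M-V/def2-TZVP//B3LYP-D3(BJ)/def2-SVP in the gas phase. The cost of reshaping the two molecules is the next item, and the electronic distortion energy of partner A at B3LYP-D3(BJ)/def2-SVP in the gas phase, 26.3 kcal/mol, is larger than that of partner B, 14.1 kcal/mol. The 26.3 kcal/mol of electronic energy to distort partner A, the 14.1 kcal/mol of electronic energy to distort partner B and the electronic interaction energy of -22.7 kcal/mol between them add up to the barrier of 17.7 kcal/mol in electronic energy above the separated molecules at B3LYP-D3(BJ)/def2-SVP in the gas phase. The climb to the transition state comes out as a barrier of 41.6 kcal/mol above the separated molecules, in free energy (harmonic, 1 atm) at ωB97M-V/def2-TZVP//B3LYP-D3(BJ)/def2-SVP in the gas phase. The blind forecast of 28.0 kcal/mol for the barrier in free energy (harmonic, 1 atm) above the separated molecules at ωB97M-V/def2-TZVP//B3LYP-D3(BJ)/def2-SVP in the gas phase lies 13.6 kcal/mol under the calculated value.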